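`[H]/N=C/[C:3](=[CH2:5])/[C:8](CC)=[N:9]/[H].[H][H]`

Notes to self, dihydrogen addition step. The ring in which everything happens at the saddle point has six atoms: Ha, Hb, N9, C8, C3 and C5. Reading it off the labelled reaction `[H]/N=C/[C:3](=[CH2:5])/[C:8](CC)=[N:9]/[H].[H][H]>>[H]/N=C/[C:3]([CH3:5])=[C:8](\CC)[NH2:9]`: the substrate `[H]/N=C/[C:3](=[CH2:5])/[C:8](CC)=[N:9]/[H]` carries a methylene end C5 on C3, and C3 is joined to the imine carbon C8, which bears the ethyl group and N9. The other imine arm on C3 takes no part. Dihydrogen `[H][H]` spans the two ends of this four-atom chain. C5-Ha forms, N9-Hb forms, and Hb-Ha breaks. Inside the chain, C5-C3 drops to a single bond, C8-C3 rises to a double bond, and C8-N9 drops to a single bond. The product `[H]/N=C/[C:3]([CH3:5])=[C:8](/[NH2:9])CC` has a methyl group on C3 and an amino group on C8.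

The saddle point and the minima on both sides were optimised at B3LYP-D3(BJ)/def2-SVP in the gas phase. Every other level is a single point on those geometries.

Open questions for later reading. How high is the barrier at the geometry's own level? Which way, and by how many kcal/mol, does the number move at each of the three other levels?

Convention, so I do not mix things up: what follows is electronic energy at B3LYP-D3(BJ)/def2-SVP in the gas phase wherever nothing else is named, with each barrier counted from the separated molecules.

Shifts, taken from the geometry's own level outward. Keeping the basis set and leaving off the D3(BJ) term: in electronic energy in the gas phase, the change from B3LYP-D3(BJ)/def2-SVP to B3LYP/def2-SVP//B3LYP-D3(BJ)/def2-SVP raises the barrier, counted from the separated molecules, by 2.9 kcal/mol. Next level in the row: in electronic energy in the gas phase, the change from B3LYP-D3(BJ)/def2-SVP to M06-2X/def2-TZVP//B3LYP-D3(BJ)/def2-SVP raises the barrier, counted from the separated molecules, by 8.2 kcal/mol. And the remaining one: in electronic energy in the gas phase, the change from B3LYP-D3(BJ)/def2-SVP to ωB97M-V/def2-TZVP//B3LYP-D3(BJ)/def2-SVP raises the barrier, counted from the separated molecules, by 7.8 kcal/mol.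

Now the barriers themselves, same order. At the starting level the calculation gives a 19.4 kcal/mol barrier in electronic energy above the separated molecules at B3LYP-D3(BJ)/def2-SVP in the gas phase. The second entry is a 22.3 kcal/mol barrier in electronic energy above the separated molecules at B3LYP/def2-SVP//B3LYP-D3(BJ)/def2-SVP in the gas phase. The third calculation gives a 27.6 kcal/mol barrier in electronic energy above the separated molecules at M06-2X/def2-TZVP//B3LYP-D3(BJ)/def2-SVP in the gas phase. The fourth gives a 27.3 kcal/mol barrier in electronic energy above the separated molecules at ωB97M-V/def2-TZVP//B3LYP-D3(BJ)/def2-SVP in the gas phase.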